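How high is the barrier when the substrate meets the bromoethane, and how close did a forecast from the structures alone come?

Let us begin with what the forecaster could see, and what it could not. It saw the structures, the bonds that change, the level and the medium, and it saw no number of the calculation. You can look at the same drawing: `c1([C:9](=O)[O-:3])cc2c(ccc(c2)NC(C(Br)=C)=O)n1C.C[CH2:5][Br:6]>>c12ccc(NC(=O)C(Br)=C)cc2cc([C:9]([O:3][CH2:5]C)=O)n1C.[Br-:6]`. What happens here is a substitution of halide by a carboxylate. In the substrate the formal negative charge stands on O3 of the carboxylate group, and C9 is the carbon of that group. In the bromoethane C5 is the methylene carbon, bonded to Br6. The new bond is O3-C5, and C5-Br6 breaks. The amide nitrogen and the second bromine of the substrate carry no labels, and neither stands among the bonds that change.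

Now follow the forecaster's reasoning. The forecaster pictured O3 attacking C5 from the side opposite Br6. It reasoned that the carboxylate should be a moderate nucleophile, since its charge is shared over two oxygens. The forecaster thought the methyl group on C5 would hinder that approach. It judged bromide to be a good leaving group. The forecaster reasoned that the step should release energy, since bromide is a much weaker base than the carboxylate. From these points the forecaster concluded with one figure for the barrier. It expected a fairly balanced transition state, and it expected O3-C5 to stay well above its final length there.

Now let us turn to the calculation. A neural network potential named OrbMol v2 yielded the structures and energies. Barriers start from the complex of both partners, in gas-phase electronic energy, save where noted. For this step the calculation yields an 18.7 kcal/mol barrier. The blind guess of 17.0 kcal/mol for the barrier proved 1.7 kcal/mol too low. The barrier comes from one starting conformer.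

Next we can ask what the saddle point itself looks like. GFN2-xTB provided the Wiberg bond orders and the charges. The two drawn bonds appear as O3-C5 with a bond order of 0.33 in the transition state and C5-Br6 with a bond order of 0.48. The carboxylate group contributes C9-O3 with a bond order of 1.33. The substrate has given up charge at the transition state, and the bromoethane has taken up charge at the transition state.

That leaves the distances, and the bromine comes up for inspection now. The optimised structures show C5-Br6 measuring 1.98 Å at the path's reactant end and C5-Br6 measuring 2.53 Å at the saddle. The forecast of 2.33 Å for C5-Br6 came out 0.20 Å too short. For the new bond to oxygen, the computation shows an O3-C5 distance of 1.98 Å in the transition state and O3-C5 measuring 1.45 Å at the path's end. The blind guess of 2.02 Å for O3-C5 in the transition state proved 0.04 Å too long. The potential mimics ωB97M-V in def2-TZVPD.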